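`CC(C)[C:8]#[N+:9][N-:5]/[CH:10]=[C:3](/C)[CH3:7]`

Two bonds have to change hands here, so write them on your pad: H7-C8 has to form and H7-C7 has to break. Here is the reaction as drawn, with labels on the reacting atoms: `CC(C)[C:8]#[N+:9][N-:5]/[CH:10]=[C:3](/C)[CH3:7]>>CC(C)/[CH:8]=[N:9]/[N:5]=[CH:10]\[C:3](C)=[CH2:7]`.

Read the left side with me. What holds H7 at the start? C7, a methyl carbon on C3. C3 carries a second methyl group and is double-bonded to C10. C10 is bonded to N5, N5 to N9, and N9 is triple-bonded to C8, which bears an isopropyl group. Where are the formal charges? N9 is positive and N5 negative. And where does H7 have to go? To C8, at the other end of the chain. Count the chain C7, C3, C10, N5, N9, C8 and you reach six atoms.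

Now the right side. C8 carries the former H7 and is double-bonded to N9. N9 is singly bonded to N5, N5 is double-bonded to C10, C10 is singly bonded to C3, and C3 is double-bonded to C7, a methylene end. You find no formal charge on either nitrogen. So one hydrogen moves, and the drawn double bonds stand in new places along the chain.

What do we call this step? The step drawn here, read from left to right, is a [1,6] shift of hydrogen from a methyl group, cis to the dipole on the far carbon of the vinyl group, to the nitrile carbon of an N-vinyl nitrile imine, giving an azine. This shift is one of two rival steps of this nitrile imine, and this calculation does not show it to beat the other, ring closure to a 4H-pyrazole.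

A word on the numbers for our walk: unless something else is named, barriers are counted from the minimum at the reactant end of the path and given in electronic energy, in the gas phase, at B3LYP-D3(BJ)/def2-SVP. Keep in mind too that the bond orders are of Wiberg's kind, in the IAO basis.

Start the walk with your eye on H7, between C7 and C8. The point at 24% of the stretch of the path in which the bonds change has an electronic energy at B3LYP-D3(BJ)/def2-SVP in the gas phase of 13.6 kcal/mol above the minimum at the reactant end of the path, with 1.79 Å for H7-C8 (bond order 0.10), 1.12 Å for H7-C7 (0.84).

Where does the transition state lie? 53% of the stretch of the path in which the bonds change lies before the transition state.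

How far have H7-C7 and H7-C8 changed at that saddle point? The two forming and breaking bonds have made 48% of their change in bond order at the transition state, on average: by that measure (under 40% early, over 60% late) it is central; where it lies on the way, in per cent of the stretch, is another measure.

How high is it? The calculation gives a 21.6 kcal/mol barrier at B3LYP-D3(BJ)/def2-SVP in the gas phase, in electronic energy, above the minimum at the reactant end of the path. Beside it stands a 23.4 kcal/mol barrier at ωB97M-V/def2-TZVP//B3LYP-D3(BJ)/def2-SVP in the gas phase, in electronic energy, above the minimum at the reactant end of the path. Along the path the bonds change in one stage.

Go on along the path and look again at H7, now with C8 and C7 in view. The point at 94% of the stretch of the path in which the bonds change has an electronic energy at B3LYP-D3(BJ)/def2-SVP in the gas phase of 7.2 kcal/mol above the minimum at the reactant end of the path, with 1.10 Å for H7-C8 (bond order 0.86), 1.98 Å for H7-C7 (0.05). The path goes on beyond the point at 94% of that stretch: the energy there is still 29.8 kcal/mol above the minimum at the product end of the path. For the whole step the calculation gives a -22.6 kcal/mol reaction energy at B3LYP-D3(BJ)/def2-SVP in the gas phase, in electronic energy, between the minima at the two ends of the path.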